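Take this step, `C/[N:4]=[C:7](c1ccoc1)/[CH:9]=[C:1](/C)[O:5][C:6](C)=O>>C[N:4](/[C:7](c1ccoc1)=[CH:9]\[C:1](C)=[O:5])[C:6](C)=O`, and start with what sits on the reacting atoms. What does N4 carry? A methyl group and a double bond to C7, so one end of the reactant is an imine. C7 carries the furan ring, joined through a ring carbon, and its other neighbour is C9. C9 bears one hydrogen and a double bond to C1. C1 carries a methyl group and O5. And O5? It holds the acetyl group, whose carbonyl carbon is C6, so the other end of the reactant is an enol ester.

Now read the product side. Where is C6? It stands on N4, which bears the methyl group, the acetyl group and C7. O5 stands on C1 alone, as a ketone oxygen, and C1 keeps its methyl group. C7 keeps the furan ring and has a double bond to C9. So the acetyl group has passed from oxygen to nitrogen, across the chain N4, C7, C9, C1, O5, and the double bonds of that chain have changed places.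

Which bonds have to change? N4-C6 forms and O5-C6 breaks, one bond of each kind. The four bonds of the chain between them all change order: N4-C7 drops to a single bond, C7-C9 rises to a double bond, C9-C1 drops to a single bond, and C1-O5 rises to a double bond. The methyl groups and the furan ring stay as drawn.

How high is the pass between these two ends? Energies are electronic, at B3LYP-D3(BJ)/def2-SVP; the barrier is counted from the minimum at the reactant end of the path; each number in a solvent rests on single points at the gas-phase geometries and is set against the gas phase; 0.5 kcal/mol or less counts as about the same. For the passage of C6 from O5 to N4, the calculation gives a barrier of 6.1 kcal/mol in the gas phase. Acetonitrile lowers the barrier by 2.0 kcal/mol in the conductor-like model and lowers it by 2.1 kcal/mol in SMD. C6 carries its methyl group and its own carbonyl oxygen on both sides of the arrow. Toluene lowers the barrier by 1.1 kcal/mol in the conductor-like model and lowers it by 1.2 kcal/mol in SMD. In the conductor-like model the barrier comes out 0.9 kcal/mol lower in acetonitrile than in toluene. Charges are IAO charges. The labelled atoms are the imine nitrogen N4, its neighbour C7, the chain carbons C9 and C1, the oxygen O5 and the acetyl carbon C6; at them N4-C6 forms, O5-C6 breaks, C7-C9 rises to a double bond, C1-O5 rises to a double bond, N4-C7 drops to a single bond and C9-C1 drops to a single bond. Signs aside, the labelled atoms bear about as much charge at the transition state as at the reactant end of the path. Take 100 steps computed alike whose labelled atoms bear about as much charge, signs aside, at the transition state: acetonitrile in the conductor-like model lowers the barrier in 51 of them, leaves it about the same in 33 and raises it in 16; this step is among the 51 with the lower barrier; in SMD acetonitrile lowers this step's barrier.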